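Start with what is drawn. In `CO[C:3](C)=[C:6]=O`, C3 carries a methoxy group and a methyl group and is double-bonded to C6, which is also double-bonded to oxygen. In `C[C:7]1=[CH:8]C1`, C7 and C8 share the double bond of a three-membered ring; C7 bears a methyl group, C8 only a hydrogen. The product `CO[C@@:3]1(C)[C:6](=O)[C@H:8]2C[C@@:7]12C` is a four-membered ketone ring fused to the three-membered ring. To get there, C3-C7 forms and C6-C8 forms, while C3-C6 drops to a single bond and C8-C7 drops to a single bond. Both methyl-bearing carbons end up next to each other.

How high is the climb to the saddle point, and which number is meant when somebody quotes "the barrier"? A convention comes before any value: energies are given in electronic energy at ωB97M-V/def2-TZVP//B3LYP-D3(BJ)/def2-SVP in the gas phase, unless something else is named, and a barrier is counted from the separated molecules. On that footing the calculation finds a barrier of 14.1 kcal/mol in electronic energy above the separated molecules at ωB97M-V/def2-TZVP//B3LYP-D3(BJ)/def2-SVP in the gas phase.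

What does the vibrational bookkeeping do to this value? As for the zero-point term, going from electronic energy to electronic energy with zero-point energy at B3LYP-D3(BJ)/def2-SVP in the gas phase moves the barrier, counted from the separated molecules, by 0.9 kcal/mol, which counts as about the same. The saddle point then stands at a barrier of 15.1 kcal/mol in electronic energy with zero-point energy above the separated molecules at ωB97M-V/def2-TZVP//B3LYP-D3(BJ)/def2-SVP in the gas phase. With the thermal terms included, the computed result is a barrier of 14.4 kcal/mol in enthalpy above the separated molecules at ωB97M-V/def2-TZVP//B3LYP-D3(BJ)/def2-SVP in the gas phase.

The free energy is the next kind to ask about. Here going from electronic energy to free energy (harmonic, 1 atm) at B3LYP-D3(BJ)/def2-SVP in the gas phase raises the barrier, counted from the separated molecules, by 13.5 kcal/mol. The same saddle point now shows a barrier of 27.7 kcal/mol in free energy (harmonic, 1 atm) above the separated molecules at ωB97M-V/def2-TZVP//B3LYP-D3(BJ)/def2-SVP in the gas phase.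

A free energy also needs a reference concentration. For dissolved species the standard state is a concentration of one mole per litre in place of the pressure of one atmosphere used for gases. Quoted that way, the step has a barrier of 25.8 kcal/mol in free energy (harmonic, 1 M) above the separated molecules at ωB97M-V/def2-TZVP//B3LYP-D3(BJ)/def2-SVP in the gas phase.

What remains is the handling of the softest vibrations. With that treatment, at the concentration standard, comes a barrier of 26.3 kcal/mol in free energy (low modes after Grimme, 1 M) above the separated molecules at ωB97M-V/def2-TZVP//B3LYP-D3(BJ)/def2-SVP in the gas phase. At the pressure standard the optimised saddle point has a barrier of 28.2 kcal/mol in free energy (low modes after Grimme, 1 atm) above the separated molecules at ωB97M-V/def2-TZVP//B3LYP-D3(BJ)/def2-SVP in the gas phase.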